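The cyclobutyl member is `C[C:6]([O:8][C@@H:3](C1CCC1)[CH:5]=[CH2:1])=[CH2:7]>>C[C:6](=[O:8])[CH2:7][CH2:1]/[CH:5]=[CH:3]\C1CCC1` and the 2-furyl member is `C[C:6]([O:8][C@@H:3](c1ccco1)[CH:5]=[CH2:1])=[CH2:7]>>C[C:6](=[O:8])[CH2:7][CH2:1]/[CH:5]=[CH:3]\c1ccco1`. Read from left to right, both reactions drawn here are of one class: each is a Claisen-type [3,3]-sigmatropic rearrangement of an allyl vinyl or allyl aryl ether, sulfide or amine.

What stays the same in both reactions is the chain C7, C6, O8, C3, C5, C1 of the reactant, an ether. On one side of the oxygen O8 stands C6, which carries a methyl group and a double bond to the methylene end C7; on the other stands C3, which carries one hydrogen and is bonded to C5, and C5 has a double bond to the methylene end C1. The ends of this chain join: C7-C1 forms, and O8-C3 breaks. C6-O8 rises to a double bond and C3-C5 rises to a double bond, whereas C7-C6 and C5-C1 each drop to a single bond. The one group that is changed is bonded directly to C3, a reacting atom: in the cyclobutyl member it is a saturated carbon ring of four atoms, in the 2-furyl member a ring of five atoms with one oxygen, attached through the carbon next to that oxygen. Each product is a methyl ketone with C6 as its carbonyl carbon; the methylene carbons C7 and C1 link C6 to C5, and the group stands on C3, at the end of a cis double bond.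

Both members' barriers are counted from the reactant at its lowest located minimum; every barrier below is an electronic energy in the gas phase; which barrier is the lower is said only for gaps over 1.0 kcal/mol; both levels use one set of geometries, optimised at B3LYP-D3(BJ)/def2-SVP. The cyclobutyl member's barrier stands at 26.8 kcal/mol and the 2-furyl member's at 21.8 kcal/mol at B3LYP-D3(BJ)/def2-SVP: the two lie 5.0 kcal/mol apart, and the 2-furyl member has the lower barrier. At ωB97M-V/def2-TZVP the barrier is 33.1 kcal/mol for the cyclobutyl member and 30.6 kcal/mol for the 2-furyl member: the 2-furyl member has the lower barrier, by 2.5 kcal/mol. The barriers move by +6.3 kcal/mol for the cyclobutyl member and by +8.8 kcal/mol for the 2-furyl member between B3LYP-D3(BJ)/def2-SVP and ωB97M-V/def2-TZVP: the gap (the 2-furyl member's barrier less the cyclobutyl member's) goes from -5.0 kcal/mol to -2.5 kcal/mol and so moves by 2.5 kcal/mol. Taking the counted pairs of the class together, 1,459 pairs of 1,490 reactions, a barrier's move has a median size of 6.2 kcal/mol, a gap's move one of 0.5 kcal/mol, and eight of ten gaps move by no more than 1.1 kcal/mol; 841 of the pairs have a gap that is called at B3LYP-D3(BJ)/def2-SVP: at ωB97M-V/def2-TZVP the order is kept in 701 of these, turned round in 2 and too close to call in 138; this pair is among those counted. Turning to a further pair of the class, the gap at B3LYP-D3(BJ)/def2-SVP stands for the gap at ωB97M-V/def2-TZVP, give or take 1.1 kcal/mol in eight cases of ten; a barrier by itself moves by 6.2 kcal/mol in the median, at least twice as far as a gap (0.5 kcal/mol); these numbers are on the change of level alone, not on how true either level is. With 2.5 kcal/mol, the move of this pair's gap lies beyond the allowance of 1.1 kcal/mol; the pair's order holds: the 2-furyl member has the lower barrier at B3LYP-D3(BJ)/def2-SVP and at ωB97M-V/def2-TZVP.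

How often such an estimate holds was counted on some computed cases of the class; for further cases it may hold less often.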